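The bonds to be made and broken, named here by their atom labels, are read from the reaction `C[C:9](C)([CH:7]=O)[CH2:8][CH3:5]>>C[C:9](C)=[CH2:8].O=[CH:7][CH3:5]`. A class means here the same pattern of bonds that form, break or change their order, between the same elements; its members are steps of two public data sets, computed anew. One bond forms, C5-C7, and two bonds break, C9-C7 and C8-C5, while C9-C8 rises to a double bond. The reactant is a saturated aldehyde with a main chain of four carbons, C7, C9, C8 and C5, in that drawn sequence. The aldehyde carbon C7 bears its doubly bonded oxygen, one hydrogen and C9. C9 is a quaternary carbon: beyond C7 and C8 it carries two methyl groups, and neither of these appears among the bonds that change. C8 is a methylene carbon, joined to C9 and to C5. C5 is the terminal methyl carbon of the chain, with three hydrogens. No bond to oxygen or to hydrogen stands among the changes, and the carbon-oxygen double bond is drawn on both sides of the reaction. No atom carries a formal charge in any of the three structures. The four reacting atoms are all carbon, and at the saddle point they form a ring of four atoms. One molecule gives two. The first product is isobutene, whose new double bond C9-C8 has two methyl groups on C9 and two hydrogens on C8. The second is acetaldehyde, in which the new bond C5-C7 places a methyl group on C7, beside the oxygen and the hydrogen that C7 already bore.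
The geometries come from B3LYP-D3(BJ)/def2-SVP; the barriers, electronic energies in the gas phase, count from the minimum at the reactant end of the path. This step's barrier reads 90.7 kcal/mol at M06-2X/def2-TZVP and 92.0 kcal/mol at ωB97M-V/def2-TZVP, a move by +1.3 kcal/mol. Of its class 413 steps are computed alike: for them that move has a median of +0.6 kcal/mol, and eight of ten lie between -0.9 kcal/mol and +1.7 kcal/mol: this step lies inside that span. The barrier at M06-2X/def2-TZVP with the class's median added came within 1.5 kcal/mol of the barrier at ωB97M-V/def2-TZVP in eight of ten or more of these steps: allow for as much on a next step of the class. This step's own sum, 91.3 kcal/mol, misses its barrier at ωB97M-V/def2-TZVP by 0.7 kcal/mol: within the allowance; taken as it is, the barrier at M06-2X/def2-TZVP misses that at ωB97M-V/def2-TZVP by 1.3 kcal/mol; this step is one of the 413 steps counted.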